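`Cl/[CH:2]=[CH:4]/[CH:8]=[CH2:6].O=C1C=C(Cl)C(=O)[CH:9]=[CH:1]1`

Two new bonds have to be made, C6-C1 forms and C2-C9 forms, and nothing breaks outright. In the diene `[CH2:6]=[CH:8]/[CH:4]=[CH:2]/Cl` the bonds C6-C8 and C4-C2 each drop to a single bond, while C8-C4 rises to a double bond. In the quinone `O=C1[CH:1]=[CH:9]C(=O)C(Cl)=C1` the bond C1-C9 drops to a single bond. C2 bears a chlorine atom; C6 is a methylene end. The alkene that reacts is the one without chlorine. The labelled equation is `Cl/[CH:2]=[CH:4]/[CH:8]=[CH2:6].O=C1C=C(Cl)C(=O)[CH:9]=[CH:1]1>>O=C1C=C(Cl)C(=O)[C@H:9]2[C@@H:2](Cl)[CH:4]=[CH:8][CH2:6][C@@H:1]12`. The reacting atoms form a ring of six at the transition state, and the approach is endo.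

How high is this saddle point, and from where is its height to be counted? The question has several correct answers, and a convention is needed to begin with: the level is ωB97M-V/def2-TZVP//B3LYP-D3(BJ)/def2-SVP in the gas phase and the energies are given in electronic energy, unless something else is named; a barrier is counted from the separated molecules. Under that convention the calculation finds a barrier of 13.4 kcal/mol in electronic energy above the separated molecules at ωB97M-V/def2-TZVP//B3LYP-D3(BJ)/def2-SVP in the gas phase.

What do the successive kinds of energy do to this value? With the vibrational ground state included, the same saddle point has a barrier of 15.2 kcal/mol in electronic energy with zero-point energy above the separated molecules at ωB97M-V/def2-TZVP//B3LYP-D3(BJ)/def2-SVP in the gas phase. The thermal step that comes next yields a barrier of 14.3 kcal/mol in enthalpy above the separated molecules at ωB97M-V/def2-TZVP//B3LYP-D3(BJ)/def2-SVP in the gas phase. The step to free energy is a different matter: going from electronic energy to free energy (harmonic, 1 atm) at B3LYP-D3(BJ)/def2-SVP in the gas phase raises the barrier, counted from the separated molecules, by 15.7 kcal/mol. At the reference level itself this appears as a barrier of 29.1 kcal/mol in free energy (harmonic, 1 atm) above the separated molecules at ωB97M-V/def2-TZVP//B3LYP-D3(BJ)/def2-SVP in the gas phase. Treating the low modes after Grimme gives a barrier of 29.7 kcal/mol in free energy (low modes after Grimme, 1 atm) above the separated molecules at ωB97M-V/def2-TZVP//B3LYP-D3(BJ)/def2-SVP in the gas phase.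

The standard state of a free energy is the reference concentration or pressure assigned to every species, and for dissolved species it is by convention a molar concentration and not the pressure of an ideal gas. With the harmonic treatment and that choice, the computed value is a barrier of 27.2 kcal/mol in free energy (harmonic, 1 M) above the separated molecules at ωB97M-V/def2-TZVP//B3LYP-D3(BJ)/def2-SVP in the gas phase. Its counterpart with the corrected low modes is a barrier of 27.8 kcal/mol in free energy (low modes after Grimme, 1 M) above the separated molecules at ωB97M-V/def2-TZVP//B3LYP-D3(BJ)/def2-SVP in the gas phase.

There remains the starting point of the count. Which other zero do two reacting molecules offer? The optimised structures lead to a barrier of 16.1 kcal/mol in electronic energy above the complex of the two partners at ωB97M-V/def2-TZVP//B3LYP-D3(BJ)/def2-SVP in the gas phase. What does the same change of zero do to the free energy? The result is a barrier of 19.5 kcal/mol in free energy (harmonic, 1 M) above the complex of the two partners at ωB97M-V/def2-TZVP//B3LYP-D3(BJ)/def2-SVP in the gas phase. As for the distance between the two zeros at the level of the geometries, counted from the complex of the two partners the barrier in electronic energy at B3LYP-D3(BJ)/def2-SVP in the gas phase is 6.4 kcal/mol higher than counted from the separated molecules. The depth of the complex is no sharp number here: in a double-zeta basis close partners borrow each other's basis functions, and that lowers both the complex and the transition state by a few kcal/mol against the separated molecules.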